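Which bonds change when this acid adds to this carbodiimide, and how high is the climb?

Good question. Let us take it slowly and start at the reactant end of the path, with the two molecules as drawn: `c1cc([N:10]=[C:5]=[N:3]c2ccncc2)ccn1.[O:1]=[CH:2][OH:9]>>c1cc([NH:10]/[C:5](=[N:3]/c2ccncc2)[O:1][CH:2]=[O:9])ccn1`. As drawn, from left to right, this step is an addition of a carboxylic acid to a carbodiimide over a ring of six, giving the O-acylisourea. The carbodiimide `[C:5](=[N:10]c1ccncc1)=[N:3]c1ccncc1` has C5 at its centre, with a double bond to N10 on one side and a double bond to N3 on the other, and each of these two nitrogens bears a pyridine ring. The acid `[O:1]=[CH:2][OH:9]` has C2 in the middle, with a double bond to O1 and a single bond to O9, and O9 carries H9.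

Now read the drawing across, atom by atom. On the right, N10 carries the former H9 and has a single bond to C5. C5 has a double bond to N3 and a new partner, O1. C2 has its double bond to O9, and O1 is joined to it by a single bond. So O9-H9 breaks, N10-H9 forms and C5-O1 forms: two bonds form and one breaks. In the drawing, N10-C5 drops to a single bond, O1-C2 drops to a single bond, and C2-O9 rises to a double bond.

Two conventions come next, and then we can walk along the path. Unless something else is named, an energy here is an electronic energy at B3LYP-D3(BJ)/def2-SVP in the gas phase and a barrier is counted from the complex of the two partners. By bond order is meant the Wiberg bond order in the IAO basis.

Look at H9 with its two neighbours N10 and O9, and at the pair C5 and O1. 4% of the way along the stretch of the path in which the bonds change, the electronic energy at B3LYP-D3(BJ)/def2-SVP in the gas phase lies 4.8 kcal/mol above the complex of the two partners; N10-H9 measures 1.67 Å (bond order 0.16), C5-O1 measures 2.49 Å (0.03), O9-H9 measures 1.01 Å (0.69).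

Where does the transition state lie on this path? 50% of the stretch of the path in which the bonds change lies before the transition state. For the climb to that saddle point the calculation gives a barrier of 14.8 kcal/mol above the complex of the two partners, in electronic energy at B3LYP-D3(BJ)/def2-SVP in the gas phase. Beside it stands a barrier of 17.3 kcal/mol above the complex of the two partners, in electronic energy at ωB97M-V/def2-TZVP//B3LYP-D3(BJ)/def2-SVP in the gas phase.

How far have the three forming and breaking bonds come at the transition state? At the transition state the three forming and breaking bonds stand, on average, at 44% of their change in bond order; under 40% counts as early and over 60% as late, so it is central; the per cent of the stretch measures something else, the place on the way.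

And the two bonds to H9, do they change together or one after the other? Along the path N10-H9 and O9-H9 change together. At the transition state, N10-H9 and O9-H9 are about equally far along.

What about C5-O1, the new bond between the two molecules: at what point of the stretch is it half changed? C5-O1 is half changed at 64% of the stretch of the path in which the bonds change. Along the path the bonds change in one stage.

Now turn to N10-H9, C5-O1 and O9-H9 once more, on the product side of the transition state. 74% of the way along the stretch of the path in which the bonds change, the electronic energy at B3LYP-D3(BJ)/def2-SVP in the gas phase lies 7.1 kcal/mol above the complex of the two partners; N10-H9 measures 1.04 Å (bond order 0.73), C5-O1 measures 1.74 Å (0.60), O9-H9 measures 1.57 Å (0.14).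

The path goes on beyond the point at 74% of that stretch: the energy there is still 14.1 kcal/mol above the minimum at the product end of the path. The step comes with a -7.0 kcal/mol reaction energy between the minima at the two ends of the path, in electronic energy at B3LYP-D3(BJ)/def2-SVP in the gas phase.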